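`[BH3-:6][NH3+:7].FC(F)(F)c1cccc(C[CH:1]=[O:5])c1`

How far does the barrier of this step differ from one level of theory to the next?

Let us start with the bonds. Two have to break: H7-N7 and B6-H6. Two have to form: H7-O5 and H6-C1. C1-O5 drops to a single bond. On the left of the reaction stand `[BH3-:6][NH3+:7]` and `[O:5]=[CH:1]Cc1cccc(C(F)(F)F)c1`, and on the right stand `[BH2:6][NH2:7]` and `[OH:5][CH2:1]Cc1cccc(C(F)(F)F)c1`. H7 passes from N7 to O5 and H6 passes from B6 to C1, all in the same step.

The step drawn here, read from left to right, is a transfer of two hydrogens from an amine borane to a carbonyl group.

The saddle point and the minima on both sides were optimised at B3LYP-D3(BJ)/def2-SVP, and every other level you will meet here is a single point on those geometries. That leaves three questions open. How high is the barrier at the geometry's own level? What do the other levels give for the same saddle point? And how far does each of them stand from the geometry's own level?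

Barriers are counted from the complex of the two partners; unless something else is named they are given in electronic energy, in the gas phase, at B3LYP-D3(BJ)/def2-SVP. For the geometry's own level, the calculation finds a barrier in electronic energy above the complex of the two partners at B3LYP-D3(BJ)/def2-SVP in the gas phase that comes to 7.6 kcal/mol. The first single point yields a barrier in electronic energy above the complex of the two partners at B3LYP/def2-SVP//B3LYP-D3(BJ)/def2-SVP in the gas phase that comes to 8.7 kcal/mol. A different basis set then brings a barrier in electronic energy above the complex of the two partners at B3LYP-D3(BJ)/6-31G(d)//B3LYP-D3(BJ)/def2-SVP in the gas phase that comes to 9.8 kcal/mol. With another functional, the saddle point has a barrier in electronic energy above the complex of the two partners at M06-2X/6-311+G(d,p)//B3LYP-D3(BJ)/def2-SVP in the gas phase that comes to 11.1 kcal/mol. Its companion with a different basis set gives a barrier in electronic energy above the complex of the two partners at M06-2X/def2-TZVP//B3LYP-D3(BJ)/def2-SVP in the gas phase that comes to 11.5 kcal/mol. A third functional closes the series with a barrier in electronic energy above the complex of the two partners at ωB97X-D/def2-TZVP//B3LYP-D3(BJ)/def2-SVP in the gas phase that comes to 12.7 kcal/mol.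

Now the reaction energies, level by level in the same order. The geometry's own level gives a reaction energy of -19.4 kcal/mol in electronic energy between the minima at the two ends of the path at B3LYP-D3(BJ)/def2-SVP in the gas phase. The next single point yields a reaction energy of -20.5 kcal/mol in electronic energy between the minima at the two ends of the path at B3LYP/def2-SVP//B3LYP-D3(BJ)/def2-SVP in the gas phase. After it comes a reaction energy of -17.3 kcal/mol in electronic energy between the minima at the two ends of the path at B3LYP-D3(BJ)/6-31G(d)//B3LYP-D3(BJ)/def2-SVP in the gas phase. The calculation then has a reaction energy of -22.3 kcal/mol in electronic energy between the minima at the two ends of the path at M06-2X/6-311+G(d,p)//B3LYP-D3(BJ)/def2-SVP in the gas phase. Next stands a reaction energy of -21.7 kcal/mol in electronic energy between the minima at the two ends of the path at M06-2X/def2-TZVP//B3LYP-D3(BJ)/def2-SVP in the gas phase. The series ends with a reaction energy of -19.7 kcal/mol in electronic energy between the minima at the two ends of the path at ωB97X-D/def2-TZVP//B3LYP-D3(BJ)/def2-SVP in the gas phase.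

That brings us back to your question, and to the barrier at each single point measured against the geometry's own level. Set against B3LYP-D3(BJ)/def2-SVP, B3LYP-D3(BJ)/6-31G(d)//B3LYP-D3(BJ)/def2-SVP raises the barrier, counted from the complex of the two partners, by 2.2 kcal/mol, both in electronic energy in the gas phase. Turning to the next level, set against B3LYP-D3(BJ)/def2-SVP, M06-2X/6-311+G(d,p)//B3LYP-D3(BJ)/def2-SVP raises the barrier, counted from the complex of the two partners, by 3.5 kcal/mol, both in electronic energy in the gas phase. With its companion basis set, set against B3LYP-D3(BJ)/def2-SVP, M06-2X/def2-TZVP//B3LYP-D3(BJ)/def2-SVP raises the barrier, counted from the complex of the two partners, by 3.9 kcal/mol, both in electronic energy in the gas phase. For the third functional, set against B3LYP-D3(BJ)/def2-SVP, ωB97X-D/def2-TZVP//B3LYP-D3(BJ)/def2-SVP raises the barrier, counted from the complex of the two partners, by 5.1 kcal/mol, both in electronic energy in the gas phase.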